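I read the groups off the drawing. The step in front of me is `O=c1o[cH:3][cH:6][cH:7][cH:5]1.O=C[C:2](Cl)=[CH2:4]>>O=C[C@@:2]1(Cl)[C@@H:3]2OC(=O)[C@@H:5]([CH:7]=[CH:6]2)[CH2:4]1`. The pyrone has a six-membered ring. In that ring, C3 carries the ring oxygen and C5 stands next to the ring carbonyl carbon. On the other molecule, C2 carries a chlorine and a formyl group, and C4 is a methylene end.

Now the bonds. C5-C4 forms. C3-C2 forms. That makes two new bonds, and C3 and C5 end up linked through C2 and C4, so the product is bicyclic. C4-C2 drops to a single bond. C5-C7 drops to a single bond, and so does C6-C3. C7-C6 rises to a double bond.

The step drawn here, read from left to right, is a Diels-Alder reaction of a 2-pyrone with an alkene.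

I fix the structures next. The saddle point and the minima on both sides were optimised at B3LYP-D3(BJ)/def2-SVP. Every other level here is a single point on those geometries. The transition state is s-cis: the non-reacting carbonyl group on C2 has its oxygen on the same side of its bond to C2 as the double bond C4-C2.

I have three questions. How high is the barrier at the geometry's own level? What do the other levels give for this saddle point? What becomes of the reaction energy?

I need my terms before any energy. Energies are given in electronic energy at B3LYP-D3(BJ)/def2-SVP in the gas phase and a barrier is counted from the separated molecules, unless something else is named.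

I begin at home. The calculation gives this step a 12.0 kcal/mol barrier above the separated molecules, in electronic energy at B3LYP-D3(BJ)/def2-SVP in the gas phase. I keep the functional and change the basis set, and the single point carries a 16.2 kcal/mol barrier above the separated molecules, in electronic energy at B3LYP-D3(BJ)/def2-TZVP//B3LYP-D3(BJ)/def2-SVP in the gas phase. Then I take the other functional on that basis set, and this saddle point has a 19.7 kcal/mol barrier above the separated molecules, in electronic energy at ωB97X-D/def2-TZVP//B3LYP-D3(BJ)/def2-SVP in the gas phase.

Now the two ends of the path, in the same order. The geometry's own level has a reaction energy that comes to -23.3 kcal/mol between the separate, relaxed molecules of the two sides, in electronic energy at B3LYP-D3(BJ)/def2-SVP in the gas phase. With the basis set changed, the step has a reaction energy that comes to -16.6 kcal/mol between the separate, relaxed molecules of the two sides, in electronic energy at B3LYP-D3(BJ)/def2-TZVP//B3LYP-D3(BJ)/def2-SVP in the gas phase. With the other functional, I find a reaction energy that comes to -23.8 kcal/mol between the separate, relaxed molecules of the two sides, in electronic energy at ωB97X-D/def2-TZVP//B3LYP-D3(BJ)/def2-SVP in the gas phase.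

Last, I set each barrier against the geometry's own level. In electronic energy in the gas phase, the change from B3LYP-D3(BJ)/def2-SVP to B3LYP-D3(BJ)/def2-TZVP//B3LYP-D3(BJ)/def2-SVP raises the barrier, counted from the separated molecules, by 4.2 kcal/mol. On the remaining level, in electronic energy in the gas phase, the change from B3LYP-D3(BJ)/def2-SVP to ωB97X-D/def2-TZVP//B3LYP-D3(BJ)/def2-SVP raises the barrier, counted from the separated molecules, by 7.7 kcal/mol.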